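`C[CH2:8][CH:2](C)[C:4](C)(C)[O:9]N`

Take the ring of four atoms in which the bonds change, C2, C8, C4 and O9, and read it off the reaction as drawn: `C[CH2:8][CH:2](C)[C:4](C)(C)[O:9]N>>C[CH2:8][C:4](C)(C)[CH:2](C)[O:9]N`. On the left you see C2 carrying a hydrogen, a methyl group and C8, the methylene end of an ethyl group. Its neighbour C4 carries two methyl groups and O9, and O9 in turn carries the amino nitrogen. Now look at the right-hand side. C8 stands on C4, O9 stands on C2, and C2 and C4 are still bonded to each other. C8 takes its own methyl group along, and O9 takes the amino nitrogen along. Count the changes with me: C4-C8 forms, C2-O9 forms, C2-C8 breaks and C4-O9 breaks. That makes two bonds that form and two that break, all of them inside that ring.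

Three matters are open for you at this stage: the height of the barrier, the place of the transition state, and the order in which the bonds change. Here are the ground rules for all that comes next: barriers are counted from the minimum at the reactant end of the path; unless something else is named they are given in electronic energy, in the gas phase, at B3LYP-D3(BJ)/def2-SVP. For the bonds, charges are IAO charges and bond orders are Wiberg bond orders in the IAO basis.

Follow the reaction now from the reactant end, and put your finger on C4-O9 and C2-C8, the two bonds present on the left. At 2% of the stretch of the path in which the bonds change the electronic energy at B3LYP-D3(BJ)/def2-SVP in the gas phase is 24.5 kcal/mol above the minimum at the reactant end of the path, with C4-C8 at 2.47 Å (bond order 0.01), C2-O9 at 2.50 Å (0.01), C2-C8 at 1.57 Å (0.97), C4-O9 at 1.82 Å (0.73).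

How high is the barrier to moving C8 across to C4 and O9 across to C2? The calculation gives a 91.5 kcal/mol barrier in electronic energy above the minimum at the reactant end of the path at B3LYP-D3(BJ)/def2-SVP in the gas phase. Right beside it stands a 99.5 kcal/mol barrier in electronic energy above the minimum at the reactant end of the path at ωB97M-V/def2-TZVP//B3LYP-D3(BJ)/def2-SVP in the gas phase.

Where does the transition state lie as C8 and O9 trade places? The transition state comes at 56% of the stretch of the path in which the bonds change, and judged by how far the bond changes have come at the transition state, 51% on average (under 40% early, over 60% late), the transition state is central; the per cent of the stretch says where it lies on the way, which is another measure.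

Do C4-C8 and C2-O9, the two new bonds, change together or one after the other? Along the path C4-C8 and C2-O9 change together. And how does C4-O9 stand against them? Along the path C4-C8 lags behind C4-O9, and along the path C2-O9 lags behind C4-O9. What about C2-C8 against C2-O9, the two bonds at C2? Along the path C2-C8 changes before C2-O9. The path has a single stage.

Now go back to the ring and read C4-C8 and C2-O9 once more, with C2-C8 and C4-O9 beside them. At 75% of the stretch of the path in which the bonds change the electronic energy at B3LYP-D3(BJ)/def2-SVP in the gas phase is 74.5 kcal/mol above the minimum at the reactant end of the path, with C4-C8 at 2.06 Å (bond order 0.67), C2-O9 at 1.96 Å (0.57), C2-C8 at 2.36 Å (0.09), C4-O9 at 2.42 Å (0.03).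

The point at 75% of that stretch is not the path's end: its energy stands 74.1 kcal/mol above the minimum at the product end of the path. For the whole step you get a 0.4 kcal/mol reaction energy in electronic energy between the minima at the two ends of the path at B3LYP-D3(BJ)/def2-SVP in the gas phase.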